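The question is how high the barrier of the step `C[C:5](CC#N)=[CH2:10].Fc1c(F)c(F)c([C:8](=[O:6])[O:2][OH:3])c(F)c1F>>C[C@@:5]1(CC#N)[CH2:10][O:3]1.Fc1c(F)c(F)c([C:8]([OH:6])=[O:2])c(F)c1F` lies, how long the changing bonds are at its transition state and where that transition state stands on the path.

At first sight the forecaster thought that O3 would pass to C5 and C10 in a single event, with O3-O2 breaking and H3 sliding over to O6. As drawn, from left to right, this step is an epoxidation of an alkene by a peracid (the Prilezhaev reaction). Partner A is `[CH2:10]=[C:5](C)CC#N`, which bears C5 and C10, and partner B is `[O:6]=[C:8]([O:2][OH:3])c1c(F)c(F)c(F)c(F)c1F`, which bears O2, O3, O6, H3 and C8.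

As drawn, C5 carries a methyl group and a cyanomethyl group, and C10 is a bare methylene end. C8 bears a ring with five fluorine atoms, the doubly bonded O6 and the chain of O2 and O3, and H3 sits on O3. Three bonds form, C10-O3, C5-O3 and H3-O6, and two break, O3-H3 and O3-O2. C8-O6 drops to a single bond, O2-C8 rises to a double bond and C10-C5 drops to a single bond. One product carries a three-membered ring of two carbons and one oxygen, and the other is a carboxylic acid.

The forecaster reasoned that the alkyl substituents on C5 would make the alkene a better nucleophile. It expected the cyano group one carbon removed to take back part of that gain. The forecaster thought that the five fluorine atoms would make O3 strongly electrophilic and the departing group a very good one. It reasoned that these fluorine atoms should lower the barrier against a plain aromatic peracid. The forecaster assumed that the entropy cost of bringing two molecules together would come on top of the electronic barrier.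

The forecaster expected an early transition state because it thought the overall reaction strongly exothermic. It expected O3-O2 to be only partly stretched at that point. It also expected H3 to remain essentially on O3, with H3-O6 still open and the proton transfer lagging behind the oxygen transfer.

Now to the calculation, with the energies coming ahead of the geometry. Unless something else is named, an energy here is a free energy (low modes after Grimme, 1 atm) at ωB97M-V/def2-TZVP on geometries from B3LYP-D3(BJ)/def2-SVP in the gas phase, and a barrier is counted from the separated molecules.

The separate molecules have these frontier orbitals. Partner A has the HOMO of partner A at -7.5 eV at B3LYP-D3(BJ)/def2-SVP and the LUMO of partner A at -0.3 eV at B3LYP-D3(BJ)/def2-SVP. Partner B has the HOMO of partner B at -7.7 eV at B3LYP-D3(BJ)/def2-SVP and the LUMO of partner B at -2.4 eV at B3LYP-D3(BJ)/def2-SVP. Between the two possible pairings, the gap from the HOMO of partner A to the LUMO of partner B at B3LYP-D3(BJ)/def2-SVP, 5.1 eV, is smaller than the gap from the HOMO of partner B to the LUMO of partner A at B3LYP-D3(BJ)/def2-SVP, 7.4 eV.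

What does it cost to bring the two molecules to the transition state? For the electronic energy, the 1.5 kcal/mol of electronic energy to distort partner A, the 26.1 kcal/mol of electronic energy to distort partner B and the electronic interaction energy of -17.9 kcal/mol between them add up to the barrier of 9.7 kcal/mol in electronic energy above the separated molecules at B3LYP-D3(BJ)/def2-SVP in the gas phase. Across the whole step the calculation has a reaction energy of -50.7 kcal/mol in free energy (low modes after Grimme, 1 atm) between the separate, relaxed molecules of the two sides at ωB97M-V/def2-TZVP//B3LYP-D3(BJ)/def2-SVP in the gas phase.

How high is the climb in free energy? The computed answer is a barrier of 33.3 kcal/mol in free energy (low modes after Grimme, 1 atm) above the separated molecules at ωB97M-V/def2-TZVP//B3LYP-D3(BJ)/def2-SVP in the gas phase. The blind forecast of 19.5 kcal/mol for the barrier in free energy (low modes after Grimme, 1 atm) above the separated molecules at ωB97M-V/def2-TZVP//B3LYP-D3(BJ)/def2-SVP in the gas phase lies 13.8 kcal/mol under the calculated value.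

The geometry comes next, beginning with the peroxide link. The path starts from an O3-O2 distance of 1.43 Å at the reactant end of the path and arrives at an O3-O2 distance of 1.83 Å at the transition state. The forecast of 1.85 Å for O3-O2 is 0.02 Å longer than the calculated value and counts as a hit.

And the proton? Its destination O6 ends with an H3-O6 distance of 0.99 Å at the product end of the path, and the optimised structure of the transition state has an H3-O6 distance of 1.64 Å at the transition state. The forecast of 1.55 Å for H3-O6 is 0.09 Å shorter than the calculated value and counts as a hit.

Its old bond starts from an O3-H3 distance of 0.99 Å at the reactant end of the path and stands at an O3-H3 distance of 1.01 Å at the transition state.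

Which carbon does O3 reach? In the computed structure, C10-O3 at the transition state, 2.07 Å, is shorter than C5-O3, 2.12 Å.

Bond orders tell how far each change has gone. By bond order is meant the Wiberg bond order in the IAO basis, by charge the IAO charge, at B3LYP-D3(BJ)/def2-SVP. At the oxygen being handed over, the bond order of C10-O3 at the transition state, 0.32, is larger than that of C5-O3, 0.25.

How far has each bond come? O3-O2 has made 46% of its change in bond order at the transition state, and C10-O3 has made 35% of its change in bond order. C5-O3 has made 28% of its change in bond order, while H3-O6 has made 13% of its change in bond order. For the bond that the proton leaves, O3-H3 has made 10% of its change in bond order. Along the path H3-O6 and O3-H3 change together. The several forming and breaking bonds have made 26% of their change in bond order on average at the transition state. The blind forecast that the transition state would be early holds: the transition state is early.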